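A: Only the structures, the bonds that change, the level and the medium lay before the forecaster, and no number of the calculation. The step as drawn: `CC(C)(C)O[C@:3](Oc1ccccc1)([N@H+:11](CC(F)=C1CCCCC1)C1CCCCC1)[O-:9].c1[nH:2][c:7](=[O:10])ccc1>>C1CCC(CC1)=C(C[N:11]([C@@:3](OC(C)(C)C)([OH:9])Oc1ccccc1)C1CCCCC1)F.[OH:10][c:7]1[n:2]cccc1`

B: What stands on the left?

A: The substrate has C3 bearing a tert-butoxy group, a phenoxy group, O9 with a negative charge and N11 with a positive charge. H11 sits on N11. The pyridone carries H2 on N2 and O10 on C7.

B: And the bonds?

A: O9-H2 forms and H11-O10 forms, while N11-H11 breaks and N2-H2 breaks.

A: The drawing shows a proton relay by way of 2-pyridone that turns a zwitterionic tetrahedral adduct into the neutral one.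

B: What did the forecaster make of the drawing?

A: The forecaster reasoned that the charge-separated reactant should be very unfavourable in the gas phase. It argued that O9 should be an extremely strong base there. It expected charge neutralisation to make the step strongly downhill. The forecaster pictured short contacts between H2 and O9 and between H11 and O10 in the reactants. It concluded that a step of this kind should have an early transition state and need little reorganisation.

B: And the shape of that transition state?

A: The forecaster argued that the alkoxide oxygen should be the driving force. It expected H2 to move first, with the O9-H2 bond almost formed. H11 should stay mainly on N11, stretched towards O10.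

B: Then to the calculation. What stands behind its numbers?

A: The origin of the structures and energies is OrbMol v2, which is a neural network potential.

A: For the energies, gas-phase electronic energy is meant, counted from the starting minimum; in that minimum the molecules form a single complex.

B: How high is the climb?

A: The computation returns a barrier of 6.8 kcal/mol. The blind forecast of 3.0 kcal/mol for the barrier lay 3.8 kcal/mol too low. The barrier is counted from a single conformer and arrangement of the partners, and a lower one is not ruled out.

B: What about the two bonds that break?

A: They appear with N11-H11 measuring 1.04 Å in the path's first minimum and an N2-H2 distance of 1.05 Å at the path's start. N2-H2 at the saddle, 1.53 Å, is longer than N11-H11, 1.20 Å.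

B: How far have the bonds changed at the saddle point?

A: The bond orders are of Wiberg's kind, computed with GFN2-xTB. The two bonds that break carry an N11-H11 bond order of 0.53 at the saddle and an N2-H2 bond order of 0.19. The two that form carry an O9-H2 bond order of 0.66 and an H11-O10 bond order of 0.34. The same structure also has a C3-O9 bond order of 1.07 and an O10-C7 bond order of 1.32.

B: Now the lengths of the bonds that form, O9-H2 to begin with.

A: The computed structure shows O9-H2 measuring 1.05 Å in the transition state, beside an O9-H2 distance of 1.00 Å at the path's end. The blind guess of 1.10 Å for O9-H2 at the saddle ended up 0.05 Å too long.

B: And H11-O10?

A: Here the computed values are an H11-O10 distance of 1.32 Å at the transition state and an H11-O10 distance of 1.00 Å at the path's end. The blind guess of 1.40 Å for H11-O10 in the transition structure turned out 0.08 Å too long. The potential stands in for ωB97M-V/def2-TZVPD. To agree with DFT on like steps, the energy of the saddle point was lowered by three tenths of a kcal/mol. The electronic energies include no zero-point energy, while a hydrogen moves in this step.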